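A: Start at the reactant end of the path, with the molecule as drawn, `C/[N:3]=[CH:2]/[CH:6]=[CH:4]\[O:8][C:1](=O)N1CCCC1`. Read it from the methyl group: that group sits on N3, N3 is double-bonded to C2, C2 is joined to C6, C6 is double-bonded to C4, and C4 carries O8.

B: And what lies on the far side of O8?

A: O8 is bonded to C1, a carbonyl carbon, and C1 also carries the nitrogen of a five-membered ring. That ring is drawn unchanged on both sides of the reaction.

B: So the chain from N3 to O8 runs through C2, C6 and C4, and C1 is attached at its oxygen end. What is drawn on the other side?

A: The whole change reads `C/[N:3]=[CH:2]/[CH:6]=[CH:4]\[O:8][C:1](=O)N1CCCC1>>C[N:3](/[CH:2]=[CH:6]\[CH:4]=[O:8])[C:1](=O)N1CCCC1`. C1 now sits on N3, and O8 is a carbonyl oxygen on C4. On that side N3 holds three single bonds: to the methyl group, to C2 and to C1.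

B: Then one bond forms and one breaks.

A: Yes: N3-C1 forms and O8-C1 breaks. Along the chain, C2-C6 rises to a double bond, C4-O8 rises to a double bond, N3-C2 drops to a single bond and C6-C4 drops to a single bond.

A: As drawn, from left to right, this step is a 1,5-shift of an acyl group from oxygen to nitrogen.

B: C1 changes partner from O8 to N3, then. We need energies and bond orders to follow it.

A: Here the level is B3LYP-D3(BJ)/def2-SVP in the gas phase and the energies are given in electronic energy, unless something else is named; a barrier is counted from the minimum at the reactant end of the path. Also, bond orders are Wiberg bond orders in the IAO basis.

B: Take the three atoms N3, C1 and O8, and look at the distances between them on the way up.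

A: 23% into the stretch of the path in which the bonds change, the electronic energy at B3LYP-D3(BJ)/def2-SVP in the gas phase stands at 11.4 kcal/mol above the minimum at the reactant end of the path; N3-C1 is 2.11 Å long (bond order 0.19), O8-C1 is 1.45 Å long (0.82).

B: Where does the transition state lie?

A: The transition state lies at 46% of the stretch of the path in which the bonds change, and judged by how far the bond changes have come, the transition state is central.

B: How high is it?

A: The climb comes out as a 15.8 kcal/mol barrier in electronic energy above the minimum at the reactant end of the path at B3LYP-D3(BJ)/def2-SVP in the gas phase, beside a 17.8 kcal/mol barrier in electronic energy above the minimum at the reactant end of the path at ωB97M-V/def2-TZVP//B3LYP-D3(BJ)/def2-SVP in the gas phase.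

B: How many stages does the path have?

A: The path has a single stage.

B: Where along the stretch does each of N3-C1 and O8-C1 reach the middle of its change?

A: N3-C1 reaches half of its change at 45% of the stretch of the path in which the bonds change, and O8-C1 reaches half of its change at 57% of that stretch.

B: Now the same atoms N3, C1 and O8 at the close of that stretch.

A: 100% into the stretch of the path in which the bonds change, the electronic energy at B3LYP-D3(BJ)/def2-SVP in the gas phase stands at 0.4 kcal/mol above the minimum at the reactant end of the path; N3-C1 is 1.48 Å long (bond order 0.88), O8-C1 is 2.23 Å long (0.09). The point at 100% of that stretch is not the path's end: its energy stands 8.4 kcal/mol above the minimum at the product end of the path. The step has a reaction energy of -8.0 kcal/mol in electronic energy between the minima at the two ends of the path at B3LYP-D3(BJ)/def2-SVP in the gas phase.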